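`C[c:4]1[n:7][cH:11][cH:5][n:1][n:3]1.FC(F)(F)[CH:2]=[CH2:9]`

On C4 of the six-membered ring in `C[c:4]1[n:7][cH:11][cH:5][n:1][n:3]1` sits a methyl group, and the neighbours of C4 in that ring are N3 and N7. C5 stands opposite C4 across the ring, bears one hydrogen, and has N1 and C11 as neighbours. The ring holds three nitrogens: N1 and N3 are bonded to each other, and N7 stands alone between C4 and C11. In `FC(F)(F)[CH:2]=[CH2:9]` the trifluoromethyl group stands on C2, and C9, the other end of the double bond, is a methylene end. The reaction as drawn is `C[c:4]1[n:7][cH:11][cH:5][n:1][n:3]1.FC(F)(F)[CH:2]=[CH2:9]>>C[C@:4]12[N:7]=[CH:11][C@H:5]([N:1]=[N:3]1)[CH2:9][C@H:2]2C(F)(F)F`.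

Reading across that equation, C4 and C5 are the two ring carbons that take up the alkene: C4-C2 forms and C5-C9 forms. Two bonds form and none breaks. The methyl-bearing C4 is thereby bonded to the C2 that bears the trifluoromethyl group, and the hydrogen-bearing C5 to the methylene carbon C9. C4 and C5 each go from three neighbours to four. The remaining changes lie in bonds already present. C2-C9 drops to a single bond. In the ring, N3-N1 rises to a double bond and N7-C11 rises to a double bond, and C4-N3, N1-C5, C4-N7 and C11-C5 each drops to a single bond. The product, `C[C@@:4]12[N:7]=[CH:11][C@@H:5]([CH2:9][C@H:2]1C(F)(F)F)[N:1]=[N:3]2`, is a bicycle with C4 and C5 as bridgeheads, joined by three bridges of two atoms each: N7 and C11, N3 and N1, C2 and C9. The bridges through N7 and N3 each hold a double bond, and the bridge through C2 is saturated and carries the trifluoromethyl group. The methyl group stays on C4 and the hydrogen stays on C5. Drawn stereocentres stand at C4, C5 and C2.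

No structure was relaxed in a solvent: each number there rests on single points at the gas-phase geometries and is set against the gas phase; energies are electronic, at B3LYP-D3(BJ)/def2-SVP, the barrier counted from the complex of the two partners; 0.5 kcal/mol or less counts as about the same. For this step the calculation finds a barrier of 23.8 kcal/mol in the gas phase. For acetonitrile, the conductor-like model lowers the barrier by 0.2 kcal/mol; SMD raises it by 0.2 kcal/mol: both count as about the same as in the gas phase. For toluene, the conductor-like model lowers the barrier by 0.1 kcal/mol; SMD raises it by 0.7 kcal/mol: the first counts as about the same as in the gas phase. Acetonitrile and toluene leave the barrier about where the other does, 0.1 kcal/mol apart, both in the conductor-like model. Charges are IAO charges. The labelled atoms are C4, N7, C11, C5, N1 and N3 of the triazine ring and C2 and C9 of the alkene; at them C4-C2 and C5-C9 form, N3-N1 and N7-C11 rise to double bonds, and C4-N3, N1-C5, C4-N7, C11-C5 and C2-C9 each drop to a single bond. Signs aside, the labelled atoms bear about as much charge at the transition state as at the reactant end of the path. Of every 100 steps computed alike whose labelled atoms bear about as much charge, signs aside, at the transition state, acetonitrile in the conductor-like model lowers the barrier in 55, leaves it about the same in 33 and raises it in 12: this step is one of the 33 with about the same barrier; in SMD acetonitrile leaves this step's barrier about the same.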